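`[H]/[O+]=[C-:6]/[CH:1]=[CH2:3]`

One bond has to be made here: C3-C6 forms, and no bond is broken outright. The starting material is `[H]/[O+]=[C-:6]/[CH:1]=[CH2:3]`, a three-carbon chain in which C6 carries the protonated oxygen and a formal negative charge, C1 sits in the middle and C3 is the terminal methylene end. In the drawing C6-C1 is a single bond and C3-C1 a double bond. The product is `O[C:6]1=[CH:1][CH2:3]1`. Joining the two ends of the chain closes a three-membered carbon ring, so C6-C1 rises to a double bond and C3-C1 drops to a single bond, as does the bond from C6 to oxygen. The hydroxyl group stays on C6 throughout. At the saddle point the reacting atoms C6, C1 and C3 form a ring of three atoms.

The saddle point and the minima on both sides of it were optimised at B3LYP-D3(BJ)/def2-SVP in the gas phase. The other two levels are single points on those structures. As a chemist who reads such numbers in papers, I want to know two things. How high is the climb to this ring closure? And how much does the answer move when the level named beside it changes?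

A word on conventions comes before any energy: what follows is electronic energy at B3LYP-D3(BJ)/def2-SVP in the gas phase wherever nothing else is named, with each barrier counted from the minimum at the reactant end of the path.

The shifts come before the barriers. Start with the level that keeps the name of the geometry's own level but leaves out the dispersion term. The calculation finds that, set against B3LYP-D3(BJ)/def2-SVP, B3LYP/def2-SVP//B3LYP-D3(BJ)/def2-SVP moves the barrier, counted from the minimum at the reactant end of the path, by 0.2 kcal/mol, which counts as about the same, both in electronic energy in the gas phase. Then comes the level that differs in both parts of its name. Here the calculation finds that, set against B3LYP-D3(BJ)/def2-SVP, M06-2X/def2-TZVP//B3LYP-D3(BJ)/def2-SVP raises the barrier, counted from the minimum at the reactant end of the path, by 1.3 kcal/mol, both in electronic energy in the gas phase.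

Now the heights themselves, in the same order. For the geometry's own level the calculation gives a 32.0 kcal/mol barrier in electronic energy above the minimum at the reactant end of the path at B3LYP-D3(BJ)/def2-SVP in the gas phase. Next to it the calculation puts a 31.9 kcal/mol barrier in electronic energy above the minimum at the reactant end of the path at B3LYP/def2-SVP//B3LYP-D3(BJ)/def2-SVP in the gas phase. The remaining single point gives a 33.3 kcal/mol barrier in electronic energy above the minimum at the reactant end of the path at M06-2X/def2-TZVP//B3LYP-D3(BJ)/def2-SVP in the gas phase.

What does the ring closure return once the product is reached? For the geometry's own level the calculation gives a reaction energy of -11.8 kcal/mol in electronic energy between the minima at the two ends of the path at B3LYP-D3(BJ)/def2-SVP in the gas phase. The next value is a reaction energy of -12.1 kcal/mol in electronic energy between the minima at the two ends of the path at B3LYP/def2-SVP//B3LYP-D3(BJ)/def2-SVP in the gas phase. The remaining single point gives a reaction energy of -15.2 kcal/mol in electronic energy between the minima at the two ends of the path at M06-2X/def2-TZVP//B3LYP-D3(BJ)/def2-SVP in the gas phase.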